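Student: Which bonds change in the step drawn here, and how far can I carry what it tells me?

Tutor: Start by reading off the groups at the reacting atoms in the drawing: `C[C:6](=O)[O:9]/[CH:8]=[N:7]/C(F)(F)F>>C[C:6](=O)[N:7](C(F)(F)F)[CH:8]=[O:9]`. The step drawn here, read from left to right, is a Mumm rearrangement.

The left side is a single open-chain molecule. Its carbonyl carbon C6 carries a methyl group and a doubly bonded oxygen, and its third partner is O9. O9 links C6 to C8, a carbon with one hydrogen. C8 is double-bonded to N7, and N7 carries a trifluoromethyl group.

The right side is again a single open-chain molecule, an isomer of the first. Here N7 carries three carbon groups: the trifluoromethyl group, the acetyl group built on C6, and the formyl group built on C8. O9, a bridge on the left, is the carbonyl oxygen of that formyl group on the right.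

N7-C6 forms, a new bond between the nitrogen and the carbonyl carbon. O9-C6 breaks, and C6 passes from O9 to N7. At C8, the bond C8-N7 drops to a single bond, and C8-O9 rises to a double bond.

The comparison is of electronic energies in the gas phase; the two levels differ in how the energy is computed, not in the structures: the geometries are those of B3LYP-D3(BJ)/def2-SVP; a reaction energy is the difference between the reactant and the product, each at its lowest located minimum. This step's reaction energy reads -10.2 kcal/mol at B3LYP-D3(BJ)/def2-SVP and -7.0 kcal/mol at B3LYP-D3(BJ)/def2-TZVP, a shift of +3.2 kcal/mol. For this class (147 counted steps), the median shift is +2.1 kcal/mol and eight of ten fall between +1.2 kcal/mol and +2.8 kcal/mol; this step, one of those counted, lies over that span. On a further step of the class, the class's rule gives that step's reaction energy at B3LYP-D3(BJ)/def2-TZVP as the one at B3LYP-D3(BJ)/def2-SVP plus 2.1 kcal/mol, give or take 0.9 kcal/mol (how far that span reaches from its median); such a margin covers the move from one level to the other and says nothing of the error left at the second. Worked on this step, -10.2 kcal/mol plus 2.1 kcal/mol makes -8.1 kcal/mol, against -7.0 kcal/mol at B3LYP-D3(BJ)/def2-TZVP; the difference, 1.1 kcal/mol, is outside the margin.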